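Two bonds concern us in `C[SiH:6](C)[O:1]/[CH:3]=[CH:4]\[CH:8]=[N:9]\c1ccncc1>>C[SiH:6](C)[N:9](c1ccncc1)/[CH:8]=[CH:4]\[CH:3]=[O:1]`: N9-Si6 forms and O1-Si6 breaks. As drawn, from left to right, this step is a 1,5-shift of a silyl group from oxygen to nitrogen.

What can you read off the drawing? The silicon carries two methyl groups and a hydrogen. On the left it is bonded to O1. Now follow the chain: O1 is bonded to C3, C3 is double-bonded to C4, C4 is bonded to C8, and C8 is double-bonded to N9. N9 also carries a six-membered ring with one ring nitrogen, and that ring stays as drawn on both sides. So the silyl group has to travel from one end of this chain to the other. What happens to the bonds in between? In the same step, C3-O1 rises to a double bond, C8-C4 rises to a double bond, N9-C8 drops to a single bond and C4-C3 drops to a single bond.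

The saddle point and the minima on both sides were optimised at B3LYP-D3(BJ)/def2-SVP in gas phase. Every other level here is a single-point calculation on those structures. So what do you want to know? How high is the barrier at the level of the optimisation, and how far does the number differ at the other levels?

One convention before any number: unless something else is named, an energy here is an electronic energy at B3LYP-D3(BJ)/def2-SVP in the gas phase, and a barrier is counted from the reactant at its lowest located minimum.

Take the shifts in turn. Begin with a level on the same basis set: in electronic energy in the gas phase, the change from B3LYP-D3(BJ)/def2-SVP to B3LYP/def2-SVP//B3LYP-D3(BJ)/def2-SVP raises the barrier, counted from the reactant at its lowest located minimum, by 1.9 kcal/mol. Next comes a different basis set: in electronic energy in the gas phase, the change from B3LYP-D3(BJ)/def2-SVP to B3LYP-D3(BJ)/6-31G(d)//B3LYP-D3(BJ)/def2-SVP moves the barrier, counted from the reactant at its lowest located minimum, by 0.2 kcal/mol, which counts as about the same. Then try a different functional and a different basis set at once: in electronic energy in the gas phase, the change from B3LYP-D3(BJ)/def2-SVP to ωB97M-V/def2-TZVP//B3LYP-D3(BJ)/def2-SVP moves the barrier, counted from the reactant at its lowest located minimum, by 0.4 kcal/mol, which counts as about the same. Finally, return to the original basis set with another functional: in electronic energy in the gas phase, the change from B3LYP-D3(BJ)/def2-SVP to ωB97X-D/def2-SVP//B3LYP-D3(BJ)/def2-SVP moves the barrier, counted from the reactant at its lowest located minimum, by 0.3 kcal/mol, which counts as about the same.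

And the barriers themselves? Keeping the structures of the saddle point and of the minima on both sides as B3LYP-D3(BJ)/def2-SVP gave them, the barrier in electronic energy above the reactant at its lowest located minimum in the gas phase is 8.1 kcal/mol at B3LYP-D3(BJ)/def2-SVP, 9.9 kcal/mol at B3LYP/def2-SVP, 7.9 kcal/mol at B3LYP-D3(BJ)/6-31G(d), 9.1 kcal/mol at M06-2X/6-311+G(d,p), 7.6 kcal/mol at ωB97M-V/def2-TZVP and 7.7 kcal/mol at ωB97X-D/def2-SVP.

Now the reaction energies, level by level in that same order. For the step from `C[SiH](C)O/C=C\C=N\c1ccncc1` to `C[SiH](C)N(/C=C\C=O)c1ccncc1`, the calculation opens with a reaction energy of 2.7 kcal/mol in electronic energy between the separate, relaxed molecules of the two sides at B3LYP-D3(BJ)/def2-SVP in the gas phase. Next in the row stands a reaction energy of 5.3 kcal/mol in electronic energy between the separate, relaxed molecules of the two sides at B3LYP/def2-SVP//B3LYP-D3(BJ)/def2-SVP in the gas phase. The third entry is a reaction energy of 2.9 kcal/mol in electronic energy between the separate, relaxed molecules of the two sides at B3LYP-D3(BJ)/6-31G(d)//B3LYP-D3(BJ)/def2-SVP in the gas phase. For the fourth you have a reaction energy of 2.7 kcal/mol in electronic energy between the separate, relaxed molecules of the two sides at M06-2X/6-311+G(d,p)//B3LYP-D3(BJ)/def2-SVP in the gas phase. The fifth entry is a reaction energy of 3.3 kcal/mol in electronic energy between the separate, relaxed molecules of the two sides at ωB97M-V/def2-TZVP//B3LYP-D3(BJ)/def2-SVP in the gas phase. The row closes with a reaction energy of 2.1 kcal/mol in electronic energy between the separate, relaxed molecules of the two sides at ωB97X-D/def2-SVP//B3LYP-D3(BJ)/def2-SVP in the gas phase.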